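In `C/[CH:5]=[C:9](\N)[C@@H:4](O)[CH:8]=O` the carbon C4 carries a hydroxyl group and is bonded to two further reacting atoms: the aldehyde carbon C8 and the alkene carbon C9. C9 bears an amino group and is drawn with a double bond to C5, whose other substituents are a methyl group and a hydrogen. In the product `C[C@@H:5]([CH:8]=O)/[C:9](N)=[CH:4]\O` the aldehyde group stands on C5, and the double bond is drawn between C9 and C4, which keeps its hydroxyl group. Reading one structure against the other gives the changes. C4-C8 breaks, and C8-C5 forms. C9-C5 drops to a single bond, and C4-C9 rises to a double bond. The aldehyde group thus moves from one end of a chain of three carbon atoms to the other, while the double bond moves the opposite way. At the saddle point the reacting atoms C4, C8, C5 and C9 form a ring of four atoms.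

The saddle point and the minima on both sides of it were optimised at B3LYP-D3(BJ)/def2-SVP in the gas phase; every other level enters as a single point on those geometries. How high is the barrier of this migration? What does the dispersion term contribute to it? What does a change of level do to the number?

A convention comes before any energy: energies are given in electronic energy at B3LYP-D3(BJ)/def2-SVP in the gas phase, unless something else is named, and a barrier is counted from the minimum at the reactant end of the path. For the dispersion term, taken alone, the result is that at B3LYP-D3(BJ)/def2-SVP, in electronic energy, the D3(BJ) dispersion term moves the barrier, counted from the minimum at the reactant end of the path, by 0.4 kcal/mol, which counts as about the same. For the other level, the single points show that going from B3LYP-D3(BJ)/def2-SVP to ωB97M-V/def2-TZVP//B3LYP-D3(BJ)/def2-SVP, in electronic energy in the gas phase, raises the barrier, counted from the minimum at the reactant end of the path, by 1.1 kcal/mol.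

The barriers themselves come next, in the same order of levels. The geometry's own level yields a barrier of 42.2 kcal/mol in electronic energy above the minimum at the reactant end of the path at B3LYP-D3(BJ)/def2-SVP in the gas phase. Leaving out the dispersion term gives a barrier of 42.6 kcal/mol in electronic energy above the minimum at the reactant end of the path at B3LYP/def2-SVP//B3LYP-D3(BJ)/def2-SVP in the gas phase. The third treatment of the same migration returns a barrier of 43.4 kcal/mol in electronic energy above the minimum at the reactant end of the path at ωB97M-V/def2-TZVP//B3LYP-D3(BJ)/def2-SVP in the gas phase.

The energy between the two ends of the path is a separate question. What separates the product minimum from the reactant minimum? The optimisation level has a 2.0 kcal/mol reaction energy in electronic energy between the minima at the two ends of the path at B3LYP-D3(BJ)/def2-SVP in the gas phase. The dispersion-free single points have a 3.0 kcal/mol reaction energy in electronic energy between the minima at the two ends of the path at B3LYP/def2-SVP//B3LYP-D3(BJ)/def2-SVP in the gas phase. The last of the three calculations assigns the step a 3.4 kcal/mol reaction energy in electronic energy between the minima at the two ends of the path at ωB97M-V/def2-TZVP//B3LYP-D3(BJ)/def2-SVP in the gas phase.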